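What does this step do to its ring, and how high is its barrier when two kinds of calculation are set side by side?

Start with what is drawn, `C[B:9](C)[C@H:7]1[CH:3]=[CH:1][CH:2]=[C:5]1c1ccc(C#N)cc1>>C[B:9](C)[C@@H:3]1[CH:7]=[C:5](c2ccc(C#N)cc2)[CH:2]=[CH:1]1`: a dimethylboryl group, with boron B9, sits on C7, and the ring neighbour C5 carries a para-cyanophenyl group, while the other ring neighbour, C3, bears one hydrogen.

The step drawn here, read from left to right, is a [1,5]-sigmatropic shift of a boryl group around a cyclopentadiene ring.

Let us take the reactant slowly. It is a five-membered carbon ring with one boron substituent and one aryl substituent. C7 is the saturated ring atom: it bears B9 and one hydrogen, and it has ring bonds to C3 and C5. Boron has three neighbours, namely two methyl groups and C7. The other four ring atoms carry two double bonds, C3-C1 and C2-C5, and the single bond C1-C2 joins them. C1 and C2 each bear one hydrogen. The cyano group stands at the para position of the phenyl ring, and none of its bonds changes.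

Now compare the two drawings. Boron leaves C7 for C3, its ring neighbour: B9-C3 forms and B9-C7 breaks. The ring bond between C3 and C7 is drawn single on both sides. C7-C5 rises to a double bond, and C1-C2 rises to a double bond. C3-C1 drops to a single bond, and C2-C5 drops to a single bond.

What is new in the product is this: C3 bears B9 and its hydrogen, C7 bears one hydrogen alone, and C7 now stands between the boron-bearing carbon and the aryl-bearing C5.

On geometries from B3LYP-D3(BJ)/def2-SVP throughout: electronic energies in the gas phase, with barriers from the reactant at its lowest located minimum.

Between B3LYP-D3(BJ)/def2-SVP and B3LYP-D3(BJ)/def2-TZVP this step's barrier moves by +0.7 kcal/mol: from 5.3 kcal/mol to 6.0 kcal/mol.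

Over 38 steps of the class, computed alike, that change has a median of +0.7 kcal/mol; its middle eight tenths run from +0.3 kcal/mol to +0.9 kcal/mol: this step lies inside that span.

In eight of ten or more of these steps the class's median, added to the barrier at B3LYP-D3(BJ)/def2-SVP, gave the barrier at B3LYP-D3(BJ)/def2-TZVP to within 0.4 kcal/mol: on a next step of the class computed alike allow for that much.

On this step itself 5.3 kcal/mol with the median added gives 6.0 kcal/mol, 0.0 kcal/mol from the 6.0 kcal/mol at B3LYP-D3(BJ)/def2-TZVP: within that allowance; taken as it is, the barrier at B3LYP-D3(BJ)/def2-SVP misses that at B3LYP-D3(BJ)/def2-TZVP by 0.7 kcal/mol; this step is itself among the 38 steps counted.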